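Note to self, bonds that change in `c1(N2CCCN(S2(=O)=O)[CH2:6])ccccc1.O(C([CH:3]=[CH2:4])=O)C>>O=S1(N(c2ccccc2)CCCN1[CH2:6][CH2:4][CH:3]C(OC)=O)=O`: C6-C4 forms and C4-C3 turns into a single bond. No bond breaks in the drawing. In kind, the step is an addition of a carbon radical to an alkene with an acceptor group.

What sits on the reacting atoms? C6 is a methylene carbon with an unpaired electron, and it is bonded to a ring nitrogen. That nitrogen belongs to a six-membered ring made up of a sulfonyl sulfur, three methylene carbons and a second nitrogen, which carries a phenyl group. C4 is the terminal methylene of the alkene. Its neighbour C3 carries the ester group and one hydrogen. In the product, the ring nitrogen bears a chain running through C6 and C4 to C3, and the unpaired electron is drawn on C3, next to the ester group.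

Open questions: how close are C6 and C4 at the saddle? How much has C4-C3 stretched there? How high is the climb, and where does the step finish?

For reference, the alkene shows C4-C3 of length 1.33 Å at the reactant end. The new contact comes in at a C6-C4 distance of 2.31 Å at the transition state, together with C4-C3 measuring 1.35 Å in the transition state. On the other side of the step, the structure has C6-C4 measuring 1.54 Å at the product end of the path, alongside a C4-C3 distance of 1.48 Å at the path's end.

Now the energies: gas-phase free energy (298 K and 1 atm, low modes treated after Grimme) is meant, measured from the complex of both partners. Behind both geometries and energies stands OrbMol v2, which is a neural network potential. For the climb, this step has a barrier of 7.6 kcal/mol. Overall, it comes out with a reaction energy of -17.2 kcal/mol, from start to end of the path. Only one starting conformer and arrangement of the partners was followed. The potential approximates ωB97M-V with def2-TZVPD.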